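In `C(Oc1ccc(cc1)-c1nc2c(c(cc(OC)c2)OC)[c:5](=[O:9])[nH:7]1)c1cc(c(/C=C/C(=O)NO)c(c1)C)C.[OH2:4]>>COc1cc2nc([n:7][c:5]([OH:9])c2c(c1)OC)-c1ccc(OCc2cc(c(/C=C/C(=O)NO)c(c2)C)C)cc1.[OH2:4]`, O9-H4 and H7-O4 have to form, and N7-H7 and H4-O4 have to break. The change drawn is a proton shift from a nitrogen to the oxygen of the carbonyl group beside it, with water carrying the proton. In the substrate, N7 carries H7, C5 is bonded to N7, and O9 is bonded to C5. O4 is bonded to H4 in the reactants and to the former H7 in the products, so a water stands on both sides. C5-O9 is drawn as a double bond in the substrate and becomes a single bond in the product. Two groups stand next to the reacting atoms: the other ring neighbour of N7 bears a substituted phenyl ring, and C5 is joined to a ring-fusion carbon of the benzene ring with the two methoxy groups.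

Throughout, GFN2-xTB supplied the Wiberg bond orders. What lengths do the bonds to H7 and H4 have at the transition state? Which of the two new bonds is the shorter there? What bond order does C5-O9 carry in that structure? How large is the barrier, and where does the step finish on the energy scale?

The two bonds that have to break appear as N7-H7 measuring 1.02 Å at the reactant end and H4-O4 measuring 0.98 Å at the reactant end of the path. The optimised saddle point shows N7-H7 of length 1.24 Å at the saddle point and H4-O4 measuring 1.27 Å at the saddle. Among the forming pair, H7-O4 at the saddle, 1.25 Å, is longer than O9-H4, 1.17 Å. That pair carries an O9-H4 bond order of 0.47 at the saddle and an H7-O4 bond order of 0.42. The breaking pair carries an N7-H7 bond order of 0.46 and an H4-O4 bond order of 0.37. The carbon-oxygen bond at the centre of the change shows a C5-O9 bond order of 1.36. On the product side, the calculation returns O9-H4 measuring 0.98 Å at the product end of the path and H7-O4 measuring 0.98 Å at the end of the path.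

Now the energies. A neural network potential named OrbMol v2 supplied both geometries and energies. The potential was fitted to ωB97M-V/def2-TZVPD. A small network trained on related steps at the potential's target DFT level corrected the electronic energies. For what follows, the measure is gas-phase electronic energy, from the complex of both partners. The saddle point stands at a barrier of 17.1 kcal/mol. For the step as a whole, the computation finds a reaction energy that comes to 5.0 kcal/mol between the minima at either end, where the products remain together as one complex. Just one starting arrangement and conformer of the partners was followed. Electronic energies include no zero-point energy, while a hydrogen moves in this step.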